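How high is the barrier of `CCOC(=O)[C:9]1=[C:7](C)[CH2:5][O:6][C:3](=O)[CH2:2]1>>CCOC(=O)[C:9]([C:7](C)=[CH2:5])=[CH2:2].O=[C:3]=[O:6]`, and what does the top of the path look like?

On seeing these structures, the forecaster thought that this ring should be hard to take apart. It reasoned that carbon dioxide should be a poor partner in cycloadditions, and it reasoned that the two sigma bonds to be cleaved should be strong.

Let us pause on that reasoning and read, atom by atom, what the forecaster was looking at. Start at C9, which carries the ethyl ester group. C9 is double-bonded to C7, and C7 carries a methyl group. From C7 the ring goes on to the methylene carbon C5, then to the ring oxygen O6, then to the carbonyl carbon C3, then to the methylene carbon C2, and C2 is bonded back to C9. That makes a six-membered ring. On the right of the arrow stand two molecules. One is a chain of four carbons, C2, C9, C7 and C5, with the ester group still on C9 and the methyl group still on C7. The other is carbon dioxide, built from C3, O6 and the carbonyl oxygen of the ring. Two bonds must break: C2-C3 and C5-O6. Meanwhile C2-C9 rises to a double bond, C7-C5 rises to a double bond, O6-C3 rises to a double bond, and C9-C7 drops to a single bond.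

The step drawn here, read from left to right, is a retro-hetero-Diels-Alder loss of carbon dioxide from a 3,6-dihydro-2-pyranone to a diene.

Back to the forecaster. It judged that the ester group and the methyl group should lower the barrier a little by stabilising the developing diene. The forecaster concluded that the climb would still be that of a genuinely difficult loss of carbon dioxide. The forecaster reasoned that the more polar and weaker C5-O6 should stretch less in absolute terms. C2-C3 was expected to start longer and to reach the greater distance. The forecaster expected the products to lie above the reactant in electronic energy. It inferred from this and from the two stretched bonds that the transition state should be central.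

Now to the calculation, where the charges are IAO charges and the bond orders are of Wiberg's kind, in the IAO basis, at B3LYP-D3(BJ)/def2-SVP. How far has the carbon-carbon bond gone at the top of the path? The optimised structures start with C2-C3 at 1.52 Å at the reactant end of the path and reach C2-C3 at 1.77 Å at the transition state. The forecast of 2.25 Å for C2-C3 is 0.48 Å longer than the calculated value.

And the carbon-oxygen bond? Its two values are C5-O6 at 1.42 Å at the reactant end of the path and C5-O6 at 2.19 Å at the transition state. The forecast of 2.05 Å for C5-O6 is 0.14 Å shorter than the calculated value and counts as a hit. But the guess that C5-O6 would stretch less and that C2-C3 would reach the greater distance does not hold.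

Distances are one measure, and bond orders are another. The two bonds that break appear as C2-C3 with a bond order of 0.60 and C5-O6 with a bond order of 0.28. The three bonds of the new molecules appear as C2-C9 with a bond order of 1.28, C7-C5 with a bond order of 1.47 and O6-C3 with a bond order of 1.52. The drawn ring double bond stands as C9-C7 with a bond order of 1.35.

How far has each breaking bond travelled? C2-C3 has covered 38% of the way to its product bond order, and C5-O6 has covered 70% of the way to its product bond order. On average the two breaking bonds stand at 54% of their change in bond order. The blind forecast that the transition state would be central holds: the saddle point is central.

What of the route as a whole? The path has a single stage. Along the path C2-C3 lags behind C5-O6. The motion across the top can be read as well, and the saddle point has a single imaginary frequency of 559i cm-1. C2-C3 makes up 63% of the stretching of the two breaking bonds in the imaginary mode, and C5-O6 makes up 37% of the stretching of the two breaking bonds in the imaginary mode.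

Next, look at the atoms of the two broken bonds one at a time. For the ring oxygen, the calculation pairs O6 with a charge of -0.33 e at the reactant end of the path with O6 with a charge of -0.42 e at the transition state. Its carbonyl neighbour pairs C3 with a charge of 0.52 e at the reactant end of the path with C3 with a charge of 0.53 e at the transition state. One methylene end of the new diene pairs C5 with a charge of -0.05 e at the reactant end of the path with C5 with a charge of -0.10 e at the transition state. The other pairs C2 with a charge of -0.31 e at the reactant end of the path with C2 with a charge of -0.30 e at the transition state.

That leaves your first question, the energies. Here the level is B3LYP-D3(BJ)/def2-TZVP//B3LYP-D3(BJ)/def2-SVP in the gas phase and the energies are given in electronic energy, unless something else is named; a barrier is counted from the reactant at its lowest located minimum. Between the two sides of the step stands a 0.5 kcal/mol reaction energy in electronic energy between the separate, relaxed molecules of the two sides at B3LYP-D3(BJ)/def2-TZVP//B3LYP-D3(BJ)/def2-SVP in the gas phase. The climb to the top comes out as a 41.5 kcal/mol barrier in electronic energy above the reactant at its lowest located minimum at B3LYP-D3(BJ)/def2-TZVP//B3LYP-D3(BJ)/def2-SVP in the gas phase. The blind forecast of 38.0 kcal/mol for the barrier in electronic energy above the reactant at its lowest located minimum at B3LYP-D3(BJ)/def2-TZVP//B3LYP-D3(BJ)/def2-SVP in the gas phase lies 3.5 kcal/mol under the calculated value. On the same geometries the more reliable ωB97M-V/def2-TZVP gives this step a barrier of 50.5 kcal/mol and a reaction energy of +5.7 kcal/mol.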